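Start with the groups on the reactant, `O=[N+]([O-])c1cccc([C:7](=[O:9])[N-:5][N+:1]#[C:3]c2ccccc2)c1`. C3 carries a plain phenyl ring and is triply bonded to N1, which has a formal plus charge. N5, next to N1, has a formal minus charge and is joined to C7. C7 is a carbonyl carbon: it holds O9 and a benzene ring with a nitro group in the meta position. Walk along the chain and you go from O9 through C7, N5 and N1 to C3. The product is `O=[N+]([O-])c1cccc(-[c:7]2[o:9][c:3](-c3ccccc3)[n:1][n:5]2)c1`, which holds a five-membered ring of one oxygen, two nitrogens and two carbons.

The step drawn here, read from left to right, is a ring closure of an N-acyl nitrile imine to a 1,3,4-oxadiazole.

Drawn with localised bonds, the ring asks for the following. C3-O9 is the new bond, C7-O9 drops to a single bond, and N5-C7 rises to a double bond. C3-N1 goes from triple to double. Nothing leaves the molecule, and no bond breaks.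

That leaves plain questions for anyone holding the drawing. How far has C3-O9 come at the top of the path? Have C3-N1, C7-O9 and N5-C7 moved with it, or do they wait? Does the path stop at an intermediate on the way? What does the climb cost, and where does the step end?

A note on terms: by bond order is meant the Wiberg bond order in the IAO basis, by charge the IAO charge, at B3LYP-D3(BJ)/def2-SVP.

The calculation places C3-O9 at 2.29 Å at the transition state, and the closed ring ends up with C3-O9 at 1.36 Å at the product end of the path. Turning to bond orders, the two ends of the new link show C3-O9 with a bond order of 0.22 at the transition state and C3-N1 with a bond order of 2.21. On the carbonyl side there is C7-O9 with a bond order of 1.58 and N5-C7 with a bond order of 1.23. C3-O9 stands at 17% of its change in bond order. The transition state is early.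

How do the charges on the two atoms of the new link move on the way up? The computed values for carbon are 0.12 e on C3 at the reactant end of the path and 0.21 e on C3 at the transition state. For oxygen they are -0.48 e on O9 at the reactant end of the path and -0.47 e on O9 at the transition state.

As for an intermediate, the path runs in one stage.

Now the energy. Barriers are counted from the reactant at its lowest located minimum; unless something else is named they are given in electronic energy, in the gas phase, at ωB97M-V/def2-TZVP//B3LYP-D3(BJ)/def2-SVP. The climb comes out as a 5.7 kcal/mol barrier in electronic energy above the reactant at its lowest located minimum at ωB97M-V/def2-TZVP//B3LYP-D3(BJ)/def2-SVP in the gas phase. And the far end of the step? The ring closes with a -39.2 kcal/mol reaction energy in electronic energy between the separate, relaxed molecules of the two sides at ωB97M-V/def2-TZVP//B3LYP-D3(BJ)/def2-SVP in the gas phase.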